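Take the ring in front of you, `CC(C)O[c:5]1nc[cH:1][n:2][n:6]1`. It has six atoms, three of them nitrogen. C5 carries the isopropoxy group through its oxygen, and N6 is its neighbour on one side. N6 is bonded to N2, and N2 to C1, which carries a hydrogen. So the pair N2 and N6 lies between the carbons C1 and C5. Now the partner, `FC(F)C[C:4]#[CH:8]`. C8 is the terminal alkyne carbon and carries a hydrogen; C4 carries a methylene group attached to a carbon with two fluorine atoms.

Here is the step as drawn: `CC(C)O[c:5]1nc[cH:1][n:2][n:6]1.FC(F)C[C:4]#[CH:8]>>CC(C)O[c:5]1nc[cH:1][c:4](CC(F)F)[cH:8]1.[N:2]#[N:6]`. Read the labels across the arrow. C5-C8 and C1-C4 form, C5-N6 and N2-C1 break, and N2 with N6 leaves as `N#N`. The new ring, `CC(C)O[c:5]1[cH:8][c:4](CC(F)F)[cH:1]cn1`, keeps the isopropoxy group on C5 and has the difluoroethyl chain on C4. As drawn, from left to right, this step is a Diels-Alder reaction of a triazine or pyridazine with an alkyne in which dinitrogen leaves in the same kinetic step. From the saddle point the path followed at this level leads down to the aromatic ring and dinitrogen and passes the bicyclic adduct's geometry without stopping at a minimum.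

You need two conventions to read what comes next. Unless something else is named, an energy here is an electronic energy at B3LYP-D3(BJ)/def2-SVP in the gas phase and a barrier is counted from the complex of the two partners. By bond order is meant the Wiberg bond order in the IAO basis.

Where does the transition state lie? 17% of the stretch of the path in which the bonds change lies before the transition state. And how far have the bond changes come there? Judged by how far the bond changes have come at the transition state, 21% on average (under 40% early, over 60% late), the transition state is early; the per cent of the stretch says where it lies on the way, which is another measure. How do the new bonds at C1 and C5 stand against each other at that point? At the transition state, C1-C4 and C5-C8 are about equally far along. And the two breaking bonds, N2-C1 and C5-N6? At the transition state, N2-C1 and C5-N6 are about equally far along. How high does that transition state stand? The calculation gives a 29.5 kcal/mol barrier above the complex of the two partners, in electronic energy at B3LYP-D3(BJ)/def2-SVP in the gas phase. The same saddle point has a 30.4 kcal/mol barrier above the complex of the two partners, in electronic energy at ωB97M-V/def2-TZVP//B3LYP-D3(BJ)/def2-SVP in the gas phase.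

Now put your finger on C5-C8 and C1-C4, and keep the other two labels in view. At 24% of the stretch of the path in which the bonds change, the electronic energy at B3LYP-D3(BJ)/def2-SVP in the gas phase is 25.9 kcal/mol above the complex of the two partners, with C5-C8 at 2.01 Å (bond order 0.53), C1-C4 at 1.95 Å (0.58), C5-N6 at 1.43 Å (1.06), N2-C1 at 1.42 Å (1.12).

Do C5-C8 and C1-C4 change together, or one after the other? Along the path C1-C4 and C5-C8 change together. And what about C5-N6 and N2-C1? Along the path N2-C1 and C5-N6 change together. How do the forming pair and the breaking pair stand to each other? Along the path C5-C8 changes before C5-N6, and along the path N2-C1 lags behind C1-C4. The path runs in two stages through a single transition state, with no minimum between them.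

Turn now to C5-N6 and N2-C1, the two bonds that hold N2 and N6 in the ring. At 74% of the stretch of the path in which the bonds change, the electronic energy at B3LYP-D3(BJ)/def2-SVP in the gas phase is 16.1 kcal/mol below the complex of the two partners, with C5-C8 at 1.48 Å (bond order 1.07), C1-C4 at 1.47 Å (1.10), C5-N6 at 1.81 Å (0.52), N2-C1 at 1.78 Å (0.57). From the point at 74% of that stretch the energy has 79.6 kcal/mol yet to fall to the minimum at the product end of the path. The step comes to a -95.7 kcal/mol reaction energy between the minima at the two ends of the path, in electronic energy at B3LYP-D3(BJ)/def2-SVP in the gas phase.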